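`CC[C:8]#[C:1]CC.C[S:2][OH:7]`

Each alkyne carbon of `CC[C:8]#[C:1]CC`, C8 and C1, carries one ethyl group, and the sulfur S2 of `C[S:2][OH:7]` carries a methyl group and the hydroxyl oxygen O7, which bears H7. The product side is `CC/[CH:8]=[C:1](\CC)[S@@:2](C)=[O:7]`. As drawn, from left to right, this step is a syn addition of a sulfenic acid to an alkyne over five centres, giving the vinyl sulfoxide. Note to self: the left side is the alkyne and the sulfenic acid as separate molecules, and the right side is the vinyl sulfoxide alone. New on the product side are C8-H7 and C1-S2. Gone is O7-H7, with H7 passing from O7 to C8. C8-C1 is drawn as a triple bond in the alkyne and as a double bond in the product. C8 bears the former H7 and an ethyl group, and C1 bears S2 and an ethyl group. The two ethyl groups are drawn cis across that double bond, which puts H7 and S2 on one side. O7, free of hydrogen, is drawn doubly bonded to S2, and S2, bearing methyl, O7 and C1, is drawn as a stereocentre. All energies are electronic energies in the gas phase; reaction energies are differences between the separate, relaxed molecules of the two sides; both levels are run on one set of geometries, from B3LYP-D3(BJ)/def2-SVP. This step's reaction energy reads -23.4 kcal/mol at B3LYP-D3(BJ)/def2-SVP and -28.1 kcal/mol at ωB97M-V/def2-TZVP: the reaction energy shifts by -4.7 kcal/mol. Among the 289 steps counted for this class, the shift has a median of -4.4 kcal/mol, eight of ten from -5.1 kcal/mol to -2.8 kcal/mol; this step is among those counted and lies inside that span. Given a further step of the class, the estimate of the reaction energy at ωB97M-V/def2-TZVP is the value at B3LYP-D3(BJ)/def2-SVP less 4.4 kcal/mol, give or take 1.6 kcal/mol (how far the span above reaches from its median); the margin tells how well the one level can stand in for the other in this class, not how accurate either is. This step by the rule: -23.4 kcal/mol less 4.4 kcal/mol comes to -27.8 kcal/mol; at ωB97M-V/def2-TZVP the calculation gives -28.1 kcal/mol, 0.3 kcal/mol away, inside the margin.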